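Two bonds have to be made in `COC(=O)[CH:9]=[N+:2]=[N-:8].C[C:7]#[CH:4]>>COC(=O)[C@H:9]1[N:2]=[N:8][C:7](C)=[CH:4]1`: C9-C4 and N8-C7. The drawing breaks no bond outright. C9-N2 drops to a single bond, the triple bond C4-C7 becomes a double bond, and a ring of five atoms closes through C9, N2, N8, C7 and C4.

The partner in both reactions is `[CH:4]#[C:7]C`. The variation lies in the other molecule. In `COC(=O)[CH:9]=[N+:2]=[N-:8]` a methoxycarbonyl group stands on C9, and in `[N-:8]=[N+:2]=[CH:9]S(=O)(=O)c1ccccc1` a phenylsulfonyl group stands there. C9 is one of the atoms that gains a new bond, and the change therefore sits directly on a reacting atom. What does the exchange do to the barrier? Does the new bond at C9 respond at the transition state? And what of N8-C7, at the other end of the C9-N2-N8 chain?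

As a common footing for all that comes, here the level is ωB97M-V/def2-TZVP//B3LYP-D3(BJ)/def2-SVP in the gas phase, energies are told in electronic energy and a barrier is measured from the separated molecules, save where something else is named. On the barrier itself, from the methoxycarbonyl member to the phenylsulfonyl member the barrier in electronic energy above the separated molecules at ωB97M-V/def2-TZVP//B3LYP-D3(BJ)/def2-SVP in the gas phase goes down by 1.8 kcal/mol, from 20.2 kcal/mol to 18.4 kcal/mol. For comparison, the barrier in electronic energy above the separated molecules at B3LYP-D3(BJ)/def2-SVP in the gas phase for the methoxycarbonyl member, 16.4 kcal/mol, is higher than that for the phenylsulfonyl member, 12.3 kcal/mol.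

The two transition states can now be laid side by side, bond by bond. In each, the reacting atoms form a ring of five atoms. In the methoxycarbonyl member it is s-trans: the non-reacting carbonyl group on C9 has its oxygen on the side of its bond to C9 away from the double bond C9-N2. For all talk of progress along a bond, bond orders are Wiberg bond orders in the IAO basis, at B3LYP-D3(BJ)/def2-SVP. As for the place of the saddle point on the path, the transition state is early in both members.

The bond to ask about next is C9-C4, on the carbon that carries the changed group. The optimised structures show C9-C4 at 2.20 Å and N8-C7 at 2.28 Å at the transition state of the methoxycarbonyl member, and C9-C4 at 2.22 Å and N8-C7 at 2.38 Å at the transition state of the phenylsulfonyl member. Set side by side, the two members are about the same in the C9-C4 distance, the share of its change in bond order that C9-C4 has made and the share of its change in bond order that N8-C7 has made, all at the transition state.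

The other new bond is N8-C7, at the terminal nitrogen of the chain. In the computed geometries, N8-C7 at the transition state of the phenylsulfonyl member, 2.38 Å, is longer than that bond at the transition state of the methoxycarbonyl member, 2.28 Å.

Where does the step end? Both products carry the group on C9, now a ring carbon bonded to N2 and C4. For the two sides of the reaction, the reaction energy in electronic energy between the separate, relaxed molecules of the two sides at ωB97M-V/def2-TZVP//B3LYP-D3(BJ)/def2-SVP in the gas phase for the methoxycarbonyl member, -47.9 kcal/mol, is higher than that for the phenylsulfonyl member, -56.3 kcal/mol.

Does the N8-C7 distance at the transition state go along with the barrier in this pair?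

In this pair the lower barrier in electronic energy above the separated molecules at ωB97M-V/def2-TZVP//B3LYP-D3(BJ)/def2-SVP in the gas phase goes with the longer N8-C7 distance at the transition state.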